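In `F[C:3][F:2].CC[C:6]#[C:7]Cl>>CC[C:6]1=[C:7](Cl)[C@@:3]1(F)[F:2]` two bonds have to be made, C3-C6 and C3-C7, and none has to be broken outright. The step drawn here, read from left to right, is an addition of a singlet carbene to an alkyne (a cyclopropene forms). The carbene is difluorocarbene: its carbon C3 carries two fluorine atoms, F2 and one unlabelled, and no further substituent. The alkyne is a chloroalkyne whose triple bond joins C6 and C7, with an ethyl group on C6 and a chlorine atom on C7. C3 is the one atom that receives both new bonds, one to each alkyne carbon. The new ring has three members, C3, C6 and C7, with a double bond between C6 and C7 and a difluorinated carbon at C3; the ethyl group and the chlorine atom now stand on ring carbons. Counted from the separated molecules: electronic energies, gas phase, geometries from B3LYP-D3(BJ)/def2-SVP throughout. 7.8 kcal/mol at M06-2X/def2-TZVP, 8.9 kcal/mol at ωB97M-V/def2-TZVP: this step's barrier moves by +1.1 kcal/mol between the two. Of its class 82 steps are computed alike: for them that move has a median of +1.6 kcal/mol, and eight of ten lie between +1.0 kcal/mol and +1.9 kcal/mol: this step lies inside that span. The barrier at M06-2X/def2-TZVP with the class's median added came within 0.6 kcal/mol of the barrier at ωB97M-V/def2-TZVP in eight of ten or more of these steps: allow for as much on a next step of the class. Left as it stands, this step's 7.8 kcal/mol at M06-2X/def2-TZVP lies 1.1 kcal/mol from its barrier at ωB97M-V/def2-TZVP; the class's median added gives a sum of 9.4 kcal/mol, 0.5 kcal/mol away: within the allowance. The 82 steps counted do not include this step.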